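Let us put both reactions on the board, the fluoro member as `CO[c:9]1o[cH:2][cH:1][cH:5]1.FC[CH:8]=[O:7]>>CO[C@@:9]12O[C@@H:2]([CH:1]=[CH:5]1)[C@@H:8](CF)[O:7]2` and the 4-chlorophenyl member as `CO[c:9]1o[cH:2][cH:1][cH:5]1.Clc1ccc(C[CH:8]=[O:7])cc1>>CO[C@@:9]12O[C@@H:2]([CH:1]=[CH:5]1)[C@@H:8](Cc1ccc(Cl)cc1)[O:7]2`. Both start from the same furan, `CO[c:9]1[cH:5][cH:1][cH:2]o1`, with its methoxy group on C9 and a hydrogen on each of C2, C1 and C5. The ring oxygen joins C9 to C2, so these two carbons are the ends that take up new bonds. Each partner is an aldehyde, with O7 double-bonded to C8 and one hydrogen on C8. Reading across the drawing, two bonds form, C2-C8 and C9-O7. In the same drawing, C1-C5 rises to a double bond, while C2-C1, C5-C9 and C8-O7 each drops to a single bond.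

The one change sits on the methylene carbon attached to C8, which bears fluorine in one partner and a 4-chlorophenyl group in the other. So the varied group stands one carbon away from C8, an atom that gains a bond.

From these structures the forecaster reasoned that the barrier would depend mostly on how electron-poor and accessible the carbonyl group would be. The forecaster expected the fluorine to pull strongly through the bonds and make C8 a better partner for C2. It thought the chlorine too distant to matter much. It judged the aryl arm the larger of the two, and it expected that arm to need a twist near the furan. The forecaster concluded that the fluoro member would have the lower barrier, and it guessed a size for the gap.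

Now the energies: the level is ωB97M-V/def2-TZVP//B3LYP-D3(BJ)/def2-SVP in the gas phase, the energies are given in electronic energy and a barrier is counted from the separated molecules, unless something else is named. On the direction of the effect, the blind forecast that the fluoro member would have the lower barrier holds: the barrier in electronic energy above the separated molecules at ωB97M-V/def2-TZVP//B3LYP-D3(BJ)/def2-SVP in the gas phase for the fluoro member, 10.9 kcal/mol, is lower than that for the 4-chlorophenyl member, 12.6 kcal/mol. The blind forecast of 1.5 kcal/mol for the gap by which the fluoro member would lie below the other, both barriers taken in electronic energy above the separated molecules at ωB97M-V/def2-TZVP//B3LYP-D3(BJ)/def2-SVP in the gas phase, came out 0.2 kcal/mol too small, which counts as a hit. In the calculation, the barrier in electronic energy above the separated molecules at ωB97M-V/def2-TZVP//B3LYP-D3(BJ)/def2-SVP in the gas phase of the 4-chlorophenyl member lies 1.7 kcal/mol above that of the fluoro member.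

For the transition states we need one more convention: the bond orders are of Wiberg's kind, in the IAO basis and the charges are IAO charges, at B3LYP-D3(BJ)/def2-SVP. The varied group stands next to C8. The bond to ask about now is C2-C8, and beside it C9-O7. How do these two stand in each member? C2-C8 is further along than C9-O7 at the transition state of the fluoro member. C2-C8 is further along than C9-O7 at the transition state of the 4-chlorophenyl member. For the reacting atoms, the two members are about the same in the C2-C8 distance, the C9-O7 distance, the charge on C2, the charge on C9, the charge on C8 and the charge on O7, all at the transition state. And where on the path do the two saddle points sit? The transition state is central in both members.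

The step ends in the bridged products, `CO[C@]12C=C[C@H](O1)[C@@H](CF)O2` and `CO[C@]12C=C[C@H](O1)[C@@H](Cc1ccc(Cl)cc1)O2`. For these ends of the path, the reaction energy in electronic energy between the separate, relaxed molecules of the two sides at ωB97M-V/def2-TZVP//B3LYP-D3(BJ)/def2-SVP in the gas phase for the fluoro member, -8.4 kcal/mol, and that for the 4-chlorophenyl member, -7.6 kcal/mol, are about the same. Let us go back to the barriers a last time: the barrier in electronic energy above the separated molecules at B3LYP-D3(BJ)/def2-SVP in the gas phase for the 4-chlorophenyl member, 9.3 kcal/mol, is higher than that for the fluoro member, 8.0 kcal/mol.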